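Notes to self on what "the barrier" means for this cycloaddition. Start from the drawings. In `[CH:3]#[N+:5][O-:9]` the reacting carbon C3 carries a hydrogen and is triply bonded to N5, which bears the formal positive charge; O9 bears the negative one. In `CN(C)/[CH:4]=[CH:7]/C=O` C4 carries the dimethylamino group and C7 carries the aldehyde group, with a double bond between them. The product `CN(C)[C@@H:4]1[O:9][N:5]=[CH:3][C@H:7]1C=O` is a five-membered ring. C3-C7 forms and O9-C4 forms. C3-N5 drops to a double bond and C7-C4 drops to a single bond. At the saddle point the reacting atoms form a ring of five atoms, with the aldehyde's carbonyl group s-trans to the reacting C7-C4 double bond.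

How high is the climb to that saddle point, and how does the answer depend on the kind of energy quoted and on the level used?

Convention before any energy: the level is ωB97M-V/def2-TZVP//B3LYP-D3(BJ)/def2-SVP in the gas phase and the energies are given in electronic energy, unless something else is named; a barrier is counted from the separated molecules. With that fixed, the calculation finds a 10.9 kcal/mol barrier in electronic energy above the separated molecules at ωB97M-V/def2-TZVP//B3LYP-D3(BJ)/def2-SVP in the gas phase.

Now walk through the kinds of energy. With vibrations in their ground state included, going from electronic energy to electronic energy with zero-point energy at B3LYP-D3(BJ)/def2-SVP in the gas phase raises the barrier, counted from the separated molecules, by 1.1 kcal/mol. The enthalpy of activation is the difference in enthalpy between the transition state and the reactants, that is, the electronic energy plus zero-point energy plus the thermal corrections at the chosen temperature. For this step, going from electronic energy to enthalpy at B3LYP-D3(BJ)/def2-SVP in the gas phase moves the barrier, counted from the separated molecules, by 0.2 kcal/mol, which counts as about the same. Next kind: going from electronic energy to free energy (harmonic, 1 atm) at B3LYP-D3(BJ)/def2-SVP in the gas phase raises the barrier, counted from the separated molecules, by 12.2 kcal/mol. What does the treatment of the low modes do? The saddle point then stands at a 23.4 kcal/mol barrier in free energy (low modes after Grimme, 1 atm) above the separated molecules at ωB97M-V/def2-TZVP//B3LYP-D3(BJ)/def2-SVP in the gas phase. What about the standard state? Keeping the harmonic treatment, the computed value is a 21.2 kcal/mol barrier in free energy (harmonic, 1 M) above the separated molecules at ωB97M-V/def2-TZVP//B3LYP-D3(BJ)/def2-SVP in the gas phase. Changing both at once leaves a 21.5 kcal/mol barrier in free energy (low modes after Grimme, 1 M) above the separated molecules at ωB97M-V/def2-TZVP//B3LYP-D3(BJ)/def2-SVP in the gas phase.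

Now the level of theory, same structures throughout: on the geometries optimised at B3LYP-D3(BJ)/def2-SVP, the saddle point's and those of the minima on both sides, the barrier in electronic energy above the separated molecules in the gas phase comes to 7.7 kcal/mol at B3LYP-D3(BJ)/def2-SVP, 10.5 kcal/mol at ωB97X-D/6-311+G(d,p), 11.5 kcal/mol at ωB97X-D/def2-SVP and 10.9 kcal/mol at ωB97M-V/def2-TZVP. As shifts against the geometry's own level, set against B3LYP-D3(BJ)/def2-SVP, ωB97X-D/6-311+G(d,p)//B3LYP-D3(BJ)/def2-SVP raises the barrier, counted from the separated molecules, by 2.8 kcal/mol, both in electronic energy in the gas phase. With the other basis, set against B3LYP-D3(BJ)/def2-SVP, ωB97X-D/def2-SVP//B3LYP-D3(BJ)/def2-SVP raises the barrier, counted from the separated molecules, by 3.8 kcal/mol, both in electronic energy in the gas phase.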